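`C[N+:5](=[CH2:8])[CH2-:6].C/[CH:3]=[CH:7]/CO`

What does changing the group on C8 do to this cycloaddition, and how high is the barrier for each group?

Let's begin with the drawing of the hydrogen member: `C[N+:5](=[CH2:8])[CH2-:6].C/[CH:3]=[CH:7]/CO>>C[N:5]1[CH2:8][C@H:3](C)[C@@H:7](CO)[CH2:6]1`. In the dipole, C8 bears only hydrogens, C6 is a bare methylene end, and N5 between them carries a methyl group. In the alkene, C3 carries a methyl group and C7 a hydroxymethyl group. The other three dipoles differ at C8 alone: `[CH2-]/[N+](C)=C\CC` has an ethyl group there, `[CH2-]/[N+](C)=C\C` a methyl group and `C=C/C=[N+](\[CH2-])C` a vinyl group. The alkene stays the same throughout.

In every member, C8-C3 forms and C6-C7 forms, while C3-C7 and C8-N5 each drop to a single bond. The product holds a ring of five atoms: N5, C8, C3, C7 and C6. The varied group therefore sits directly on a carbon that gains a new bond, and the partner in that bond is C3, the alkene carbon with the methyl group. As for grouping, ethyl and methyl are saturated carbon groups, vinyl joins C8 to a carbon of a further double bond, and hydrogen puts no carbon on C8 at all.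

What can one foresee from these drawings alone? The forecaster reasoned that a bare C8 would leave the approach of the alkene unhindered. A methyl group on C8 should stand in the way of the bond to C3 and should slightly dull the reactivity of the dipole. The forecaster thought that a somewhat larger ethyl group would act like methyl and would add slightly more hindrance. The forecaster argued that vinyl would extend the conjugation and would stabilise the dipole in its ground state. That stabilisation should go unrepaid at the transition state against an alkene with no strong pull. The forecaster expected that the barriers would rise in the order hydrogen, methyl, ethyl, vinyl.

Now the energies. The level is ωB97M-V/def2-TZVP//B3LYP-D3(BJ)/def2-SVP in the gas phase, the energies are given in electronic energy and a barrier is counted from the separated molecules, unless something else is named. Across the four computed barriers, the blind forecast that the barriers would rise in the order the hydrogen member, the methyl member, the ethyl member and the vinyl member holds as far as the calculation tells them apart: in rising order of the barrier in electronic energy above the separated molecules at ωB97M-V/def2-TZVP//B3LYP-D3(BJ)/def2-SVP in the gas phase: the hydrogen member, -0.1 kcal/mol; the ethyl member, 1.9 kcal/mol, and the vinyl member, 2.3 kcal/mol, and the methyl member, 2.9 kcal/mol, about the same. The computed spread is a range of 3.0 kcal/mol between the lowest and the highest value of the barrier in electronic energy above the separated molecules at ωB97M-V/def2-TZVP//B3LYP-D3(BJ)/def2-SVP in the gas phase in the series.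

Which other quantity changes from member to member? Take the energy of the whole reaction: in rising order of the reaction energy in electronic energy between the separate, relaxed molecules of the two sides at ωB97M-V/def2-TZVP//B3LYP-D3(BJ)/def2-SVP in the gas phase: the hydrogen member, -76.8 kcal/mol; the ethyl member, -75.4 kcal/mol, and the methyl member, -75.1 kcal/mol, about the same; the vinyl member, -72.4 kcal/mol.

Turn next to the saddle point and its C6-C7 distance: in rising order of the length of C6-C7 at the transition state: the vinyl member, 2.31 Å; the ethyl member, 2.50 Å, and the hydrogen member, 2.52 Å, about the same; the methyl member, 2.58 Å. Now set each member's value beside C8-C3. C8-C3 at the transition state of the hydrogen member, 2.49 Å, and C6-C7, 2.52 Å, are about the same, and C8-C3 at the transition state of the ethyl member, 2.46 Å, is shorter than C6-C7, 2.50 Å. C8-C3 at the transition state of the methyl member, 2.30 Å, is shorter than C6-C7, 2.58 Å, and C8-C3 at the transition state of the vinyl member, 2.51 Å, is longer than C6-C7, 2.31 Å.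

There is a second gauge of the saddle point. The bond orders are of Wiberg's kind, in the IAO basis, at B3LYP-D3(BJ)/def2-SVP. On this gauge, in rising order of the share of its change in bond order that C8-C3 has made at the transition state: the ethyl member, 24%, and the hydrogen member, 24%, and the vinyl member, 24%, about the same; the methyl member, 32%. For the other new bond, C6-C7 stands at 23% of its change in bond order at the transition state of the hydrogen member, and C6-C7 stands at 24% of its change in bond order at the transition state of the ethyl member. C6-C7 stands at 28% of its change in bond order at the transition state of the methyl member, and C6-C7 stands at 31% of its change in bond order at the transition state of the vinyl member.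

Side by side, at the transition state of the hydrogen member, C8-C3 and C6-C7 are about equally far along, and at the transition state of the methyl member, C8-C3 and C6-C7 are about equally far along. Likewise, C8-C3 and C6-C7 are about equally far along at the transition state of the ethyl member. Placed on the path, the transition state is early in all four members.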